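Start with the groups in the drawing: `[CH:8]#[N+:2][CH2-:3].CS(=O)(=O)/[CH:7]=[CH:1]/C>>CS(=O)(=O)[C@@H:7]1[CH:8]=[N:2][CH2:3][C@H:1]1C`. As drawn, from left to right, this step is a 1,3-dipolar cycloaddition of a nitrile ylide to an alkene. The ylide carries only hydrogens on its two carbon ends. C8 bears one hydrogen and is joined to N2 by a triple bond. C3 is a methylene end with the formal minus charge, and it stands next to N2, which has the formal plus charge. The alkene has one substituent on each of its carbons. C7 bears one hydrogen and a methylsulfonyl group, attached through sulfur, and that sulfur also holds two oxygens and a methyl group. C1 bears one hydrogen and a methyl group. The double bond is drawn trans, with the sulfonyl group and the methyl group on opposite sides of C7-C1.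

Two bonds form in this step, and each alkene carbon takes one end of the ylide. C8-C7 forms between the ylide carbon with one hydrogen and the alkene carbon with the sulfonyl group. C3-C1 forms between the methylene end and the alkene carbon with the methyl group. C7-C1 drops to a single bond.

The product is a five-membered ring of four carbons and one nitrogen, and it has no formal charges. The carbon-nitrogen triple bond of the ylide is drawn there as a double bond within the ring. C7 and C1 are now stereocentres, drawn with defined configuration, and they carry the sulfonyl group and the methyl group on the ring.

Barriers from the complex of the two partners, in electronic energy, in the gas phase, on geometries optimised at B3LYP-D3(BJ)/def2-SVP. The two molecules first bind to a complex that lies 9.6 kcal/mol below them at B3LYP-D3(BJ)/def2-SVP; the saddle point lies above that complex and 3.0 kcal/mol below the separated molecules: hence the barriers here count from the complex. One caution: in a basis of this size each partner borrows the other's basis functions once the two are close, which lowers the complex and the transition state by a few kcal/mol against the separated molecules (basis-set superposition). +0.4 kcal/mol: by so much this step's barrier moves from B3LYP-D3(BJ)/def2-SVP, 6.6 kcal/mol, to B3LYP-D3(BJ)/def2-TZVP, 7.0 kcal/mol. For that change the class's median is +0.3 kcal/mol over 193 steps computed alike; eight of ten lie between -0.3 kcal/mol and +0.7 kcal/mol; this step lies inside that span. The class's median move, +0.3 kcal/mol, is small: what counts on a next step of this class computed alike is the allowance: the barrier at B3LYP-D3(BJ)/def2-SVP with the median added came within 0.6 kcal/mol of the barrier at B3LYP-D3(BJ)/def2-TZVP in eight of ten or more of these steps. On this step itself 6.6 kcal/mol with the median added gives 6.9 kcal/mol, 0.1 kcal/mol from the 7.0 kcal/mol at B3LYP-D3(BJ)/def2-TZVP: within that allowance; with nothing added the two barriers lie 0.4 kcal/mol apart; this step is itself among the 193 steps counted.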